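Which groups sit on the reacting atoms? On the left of `[H]/N=[CH:9]\[O:1]CC.C=[CH2:8]>>[H]/N=[CH:9]\[CH:8]=C.CC[OH:1]`, carbon C9 carries the ethoxy oxygen O1 and an imine nitrogen, and carbon C8 of the second molecule carries H8 and a methylene end.

A carbon-carbon bond forms, a hydrogen-oxygen bond forms, a carbon-hydrogen bond breaks and a carbon-oxygen bond breaks: this step and the other members of its class, steps that start from two molecules, taken from a public data set and computed anew, share this pattern of bonds. The class takes in which changing bonds share an atom and leaves out all else in a structure; in size the members go up to 10 non-hydrogen atoms.

What are the two molecules? `[H]/N=[CH:9]\[O:1]CC` is ethyl formimidate. Its carbon C9 holds one hydrogen and a double bond to the nitrogen, which bears a hydrogen of its own, and its oxygen O1 bears the ethyl group. `C=[CH2:8]` is ethene. Its carbon C8 is doubly bonded to the methylene end and holds two hydrogens, of which H8 is one.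

Which bonds change, and between which atoms? At C9, the bond O1-C9 breaks and the new bond C9-C8 forms. At H8, the bond H8-C8 breaks and the new bond O1-H8 forms. The carbon of the imine exchanges its oxygen for a carbon, and the oxygen takes up the hydrogen of ethene. At the saddle point the reacting atoms C9, O1, H8 and C8 form a ring of four atoms.

What is new in the products? In `[H]/N=[CH:9]\[CH:8]=C`, C9 now bears a vinyl group, whose inner carbon is C8. In `CC[OH:1]`, which is ethanol, O1 now bears the former H8.

The two barriers are taken from the separated molecules; one level serves throughout, B3LYP-D3(BJ)/def2-SVP, for geometries and harmonic frequencies too; free energies are for ideal gases at 1 atm each, 298.15 K; in this class two molecules meet at the saddle point. The Gibbs free energy of activation is the electronic barrier plus the changes in zero-point energy and thermal enthalpy, plus the entropy term, which is minus the temperature times the change in entropy. This step's barrier is 75.5 kcal/mol in electronic energy and 81.9 kcal/mol in free energy: a correction of +6.4 kcal/mol. By itself the entropy term is +10.1 kcal/mol: two molecules that moved freely are one unit at the saddle point, and that motion is now vibration. +8.2 kcal/mol is the median correction over 71 of the class's steps, and +6.4 kcal/mol to +9.4 kcal/mol holds four in five of them; the step told here lies at the lower end of that range. For a further step of the class: its electronic barrier plus 8.2 kcal/mol, margin 1.8 kcal/mol: enough in at least four of five counted steps. Applied here the rule yields 83.7 kcal/mol, the calculation 81.9 kcal/mol; that leaves 1.8 kcal/mol, which is inside the margin. On the same geometries the more reliable ωB97M-V/def2-TZVP gives this step an electronic barrier of 82.9 kcal/mol.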